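Take the reaction as drawn, and read off what sits on and next to its reacting atoms: `COC(=O)[C:5]1=[CH:2][C@@H:1]2[C@@](C)(Cl)C[C@H:8]1[O:4][C:9]2=O>>COC(=O)[C:5]1=[CH:8]C[C@](C)(Cl)[CH:1]=[CH:2]1.O=[C:9]=[O:4]`. The step drawn here, read from left to right, is a retro-Diels-Alder loss of carbon dioxide from the bicyclic adduct of a 2-pyrone and an alkene. What do you find at the two bridgehead carbons? C1 bears one hydrogen, the lactone carbonyl carbon C9, the alkene carbon C2 and a ring carbon that carries a methyl group and a chlorine atom. C8 bears one hydrogen, the lactone oxygen O4, the alkene carbon C5 and a methylene group, which links it to that chlorine-bearing carbon. C5 carries the methyl ester group, and C2 carries one hydrogen. The carbon ring of the adduct has six members, and a bridge of O4 and C9, with a carbonyl oxygen on C9, spans it. Which bonds change? C1-C9 breaks and C8-O4 breaks, and the bridge leaves as carbon dioxide, in which O4-C9 rises to a double bond. In the ring, C2-C5 drops to a single bond, while C1-C2 rises to a double bond and C5-C8 rises to a double bond. What is new in `COC(=O)[C:5]1=[CH:8]C[C@](C)(Cl)[CH:1]=[CH:2]1`? The ring is now a conjugated cyclohexadiene, with the ester group on the inner diene carbon C5, and with C1 and C8 at the diene's ends, each now bearing one hydrogen and no lactone atom. Geometries from B3LYP-D3(BJ)/def2-SVP; on them electronic energies in the gas phase, barriers from the reactant at its lowest located minimum. The barrier of this step: 31.9 kcal/mol at B3LYP-D3(BJ)/def2-SVP; 29.6 kcal/mol at B3LYP-D3(BJ)/def2-TZVP; the move, -2.3 kcal/mol. That move has a median of -2.4 kcal/mol in its class (244 steps computed alike) and runs from -3.0 kcal/mol to -1.9 kcal/mol in eight of ten: this step lies inside that span. For a next step computed alike expect the barrier at B3LYP-D3(BJ)/def2-TZVP within 0.6 kcal/mol of its barrier at B3LYP-D3(BJ)/def2-SVP plus the class's median: of the steps counted, eight of ten or more bear that out. On this step itself the barrier at B3LYP-D3(BJ)/def2-SVP lies 2.3 kcal/mol from the one at B3LYP-D3(BJ)/def2-TZVP; the median added brings it to 29.5 kcal/mol, 0.1 kcal/mol away: within the allowance. This step is one of the 244 steps counted. With the geometries unchanged, a better level, ωB97M-V/def2-TZVP, gives this step a barrier of 38.3 kcal/mol.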